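`C[C:3](C)=[O+:8][O-:7].Clc1ccccc1CC[SH:4]`

Two methyl groups sit on C3 of the carbonyl oxide. Next to C3 stands O8, with a formal plus charge, and O8 is bonded to O7, which has a formal minus charge and no other partner. On the thiol, S4 carries H4 and a two-carbon chain that runs to a benzene ring, and a chlorine stands on the ring carbon next to the one bearing that chain. The step as drawn is `C[C:3](C)=[O+:8][O-:7].Clc1ccccc1CC[SH:4]>>C[C:3](C)([O:8][OH:7])[S:4]CCc1ccccc1Cl`.

As drawn, from left to right, this step is an addition of the S-H bond of a single thiol molecule across a carbonyl oxide, computed in the gas phase.

The left side holds two separate molecules, and the right side holds one. As drawn on the left, C3 has a double bond to O8 and carries no hydrogen. On the right, the new bond C3-S4 joins the two partners at that carbon. C3-O8 drops to a single bond. S4-H4 breaks, and H4 passes from S4 to O7, where the new bond O7-H4 forms.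

The product has four groups on C3: the two methyl groups, O8 and S4. O8 links C3 to O7, and O7 ends in H4, giving a hydroperoxide group on C3. S4 now links C3 to the chain with its chlorinated ring. The formal charges on O8 and O7 are gone, and the product is neutral as drawn.

The comparison is of electronic energies in the gas phase; a reaction energy is the difference between the separate, relaxed molecules of the two sides; the geometries come from B3LYP-D3(BJ)/def2-SVP and stay the same at both levels. This step's reaction energy is -34.1 kcal/mol at B3LYP/def2-SVP and -42.6 kcal/mol at B3LYP-D3(BJ)/def2-SVP; the shift is -8.5 kcal/mol. Within the class, over 92 counted steps, the shift has a median of -8.5 kcal/mol, eight of ten from -9.9 kcal/mol to -7.4 kcal/mol; this step, one of those counted, lies inside that span. Given a further step of the class, the class's rule gives that step's reaction energy at B3LYP-D3(BJ)/def2-SVP as the one at B3LYP/def2-SVP less 8.5 kcal/mol, with a margin of 1.4 kcal/mol (how far that span reaches from its median); that margin is on the change of level alone. Worked on this step, -34.1 kcal/mol less 8.5 kcal/mol makes -42.6 kcal/mol: the value at B3LYP-D3(BJ)/def2-SVP, to the tenth; without the median shift the two values lie 8.5 kcal/mol apart.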